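Two bonds have to break in `C[c:3]1[n:7][n:2][n:1](-c2ccc(-c3ccc(F)cc3)cc2)[n:6]1>>C[C:3]#[N+:6][N-:1]c1ccc(-c2ccc(F)cc2)cc1.[N:7]#[N:2]`: C3-N7 and N1-N2. The drawing shows no new link between two separate atoms. The reactant is a five-membered ring of C3, N7, N2, N1 and N6, with a methyl group on C3 and the fluorobiphenyl group on N1. Once C3-N7 and N1-N2 are gone, N7 and N2 leave as dinitrogen, with N2-N7 drawn as a triple bond. The remaining chain runs from C3 through N6 to N1, with C3-N6 drawn as a triple bond, a positive charge on N6 and a negative charge on N1.

The step drawn here, read from left to right, is a loss of dinitrogen from a 2,5-disubstituted tetrazole to a nitrile imine.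

The saddle point and the minima on both sides were optimised at B3LYP-D3(BJ)/def2-SVP in gas phase, and every other level named here is a single point on those geometries. What barrier does each level assign to this one saddle point? How far does each number stand from that of the geometry's own level?

Unless something else is named, an energy here is an electronic energy at B3LYP-D3(BJ)/def2-SVP in the gas phase, and a barrier is counted from the reactant at its lowest located minimum. The optimised saddle point carries a barrier of 39.0 kcal/mol in electronic energy above the reactant at its lowest located minimum at B3LYP-D3(BJ)/def2-SVP in the gas phase. The first single point, on the same basis set, brings a barrier of 38.8 kcal/mol in electronic energy above the reactant at its lowest located minimum at B3LYP/def2-SVP//B3LYP-D3(BJ)/def2-SVP in the gas phase. A change of basis set alone leads to a barrier of 35.7 kcal/mol in electronic energy above the reactant at its lowest located minimum at B3LYP-D3(BJ)/def2-TZVP//B3LYP-D3(BJ)/def2-SVP in the gas phase. A second functional on the original basis set brings a barrier of 47.4 kcal/mol in electronic energy above the reactant at its lowest located minimum at PBE0-D3(BJ)/def2-SVP//B3LYP-D3(BJ)/def2-SVP in the gas phase. The last two single points share a functional and differ in their basis sets, and the first of them has a barrier of 46.2 kcal/mol in electronic energy above the reactant at its lowest located minimum at ωB97X-D/6-311+G(d,p)//B3LYP-D3(BJ)/def2-SVP in the gas phase. The second has a barrier of 46.8 kcal/mol in electronic energy above the reactant at its lowest located minimum at ωB97X-D/def2-TZVP//B3LYP-D3(BJ)/def2-SVP in the gas phase.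

Now the two sides of the step, each taken as separate molecules. The optimised structures carry a reaction energy of 21.5 kcal/mol in electronic energy between the separate, relaxed molecules of the two sides at B3LYP-D3(BJ)/def2-SVP in the gas phase. The first single point brings a reaction energy of 17.7 kcal/mol in electronic energy between the separate, relaxed molecules of the two sides at B3LYP/def2-SVP//B3LYP-D3(BJ)/def2-SVP in the gas phase. The change of basis set leads to a reaction energy of 15.1 kcal/mol in electronic energy between the separate, relaxed molecules of the two sides at B3LYP-D3(BJ)/def2-TZVP//B3LYP-D3(BJ)/def2-SVP in the gas phase. The second functional brings a reaction energy of 31.2 kcal/mol in electronic energy between the separate, relaxed molecules of the two sides at PBE0-D3(BJ)/def2-SVP//B3LYP-D3(BJ)/def2-SVP in the gas phase. The last pair of single points has a reaction energy of 23.4 kcal/mol in electronic energy between the separate, relaxed molecules of the two sides at ωB97X-D/6-311+G(d,p)//B3LYP-D3(BJ)/def2-SVP in the gas phase, and then a reaction energy of 22.2 kcal/mol in electronic energy between the separate, relaxed molecules of the two sides at ωB97X-D/def2-TZVP//B3LYP-D3(BJ)/def2-SVP in the gas phase.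

The barriers can now be set against the number from the optimised structures, in the same order. To begin, in electronic energy in the gas phase, the change from B3LYP-D3(BJ)/def2-SVP to B3LYP/def2-SVP//B3LYP-D3(BJ)/def2-SVP moves the barrier, counted from the reactant at its lowest located minimum, by 0.1 kcal/mol, which counts as about the same. For the change of basis set, in electronic energy in the gas phase, the change from B3LYP-D3(BJ)/def2-SVP to B3LYP-D3(BJ)/def2-TZVP//B3LYP-D3(BJ)/def2-SVP lowers the barrier, counted from the reactant at its lowest located minimum, by 3.3 kcal/mol. With the second functional, in electronic energy in the gas phase, the change from B3LYP-D3(BJ)/def2-SVP to PBE0-D3(BJ)/def2-SVP//B3LYP-D3(BJ)/def2-SVP raises the barrier, counted from the reactant at its lowest located minimum, by 8.4 kcal/mol. For the last pair, in electronic energy in the gas phase, the change from B3LYP-D3(BJ)/def2-SVP to ωB97X-D/6-311+G(d,p)//B3LYP-D3(BJ)/def2-SVP raises the barrier, counted from the reactant at its lowest located minimum, by 7.3 kcal/mol. Finally, in electronic energy in the gas phase, the change from B3LYP-D3(BJ)/def2-SVP to ωB97X-D/def2-TZVP//B3LYP-D3(BJ)/def2-SVP raises the barrier, counted from the reactant at its lowest located minimum, by 7.9 kcal/mol.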